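A: On seeing `C(N(C)C)[C@@H]1[C@](c2cc(ccc2)O)(O)c2c(cc(-[c:7]3ccc[c:9](OC)[cH:3]3)cc2)CC1.[CH3:6]>>[C@@]1(c2cccc(O)c2)(O)[C@H](CCc2cc(ccc21)[C:7]1=CC=C[C:9]([C@@H:3]1[CH3:6])OC)CN(C)C`, the forecaster thought of the stabilisation that the ring would give up. What happens here is an attack of a small carbon radical on a carbon of a six-membered aromatic ring.

B: Where does the methyl radical go?

A: The drawn product joins C6 to C3. C9 bears the methoxy group and C7 bears the aryl group.

B: What would that placement mean for the spin?

A: The forecaster reasoned that attack at C3 would put spin on C9, on C7 and on the carbon para to C3. The aryl group on C7 should spread spin into the neighbouring ring. The methoxy oxygen on C9 should add some lone-pair stabilisation. The forecaster thought these effects would bring the barrier slightly under that of plain benzene.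

B: Would the two flanking groups get in the way?

A: The forecaster assumed a perpendicular approach and judged their cost to be minor. It also reasoned that the twist of the biaryl link would limit delocalisation at the saddle point.

B: And the free energy?

A: The forecaster reasoned that combining two species into one would lose translational and rotational entropy. It thought the low modes of the transition state would offset part of that cost.

B: What about the forming bond?

A: The forecaster expected an early transition state for an exothermic addition. It expected the forming C3-C6 bond to be long there.

B: Now the calculation.

A: The source of both geometries and energies is a neural network potential, OrbMol v2. Throughout, the scale is gas-phase free energy (1 atm, 298 K, low modes after Grimme), from the separate molecules.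

B: How high is the step?

A: The computation returns a 19.3 kcal/mol barrier, and the blind guess of 17.5 kcal/mol for the barrier proved 1.8 kcal/mol too low. Between the two sides stands a reaction energy of -3.2 kcal/mol, between the isolated, relaxed molecules of the two sides. The path started from a single starting conformer.

B: What do the ring bonds around C3 look like?

A: The ring carries C9-C3 of length 1.39 Å at the start of the path and C7-C3 measuring 1.40 Å at the start of the path. Then come C9-C3 measuring 1.42 Å at the transition state and C7-C3 measuring 1.43 Å at the saddle point. Then come C9-C3 measuring 1.50 Å at the end of the path and C7-C3 measuring 1.51 Å at the end of the path.

B: And the new bond?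

A: In its finished form it shows a C3-C6 distance of 1.55 Å at the end of the path.

B: And at the saddle point?

A: The optimised structure has C3-C6 of length 2.19 Å at the saddle, and the guess of 2.29 Å for C3-C6 lay 0.10 Å too long. The potential approximates ωB97M-V in def2-TZVPD. A shift fitted to DFT on similar steps raised the energy of the separated reactants by four tenths of a kcal/mol.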